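In `C[n:8]1[n:3][n:6][c:2](C2OCCO2)[n:9]1>>C[N-:8][N+:9]#[C:2]C1OCCO1.[N:3]#[N:6]`, a methyl group sits on N8, and C2 carries a saturated five-membered ring of three carbons and two oxygens, attached through the carbon that lies between its two oxygens. The step drawn here, read from left to right, is a loss of dinitrogen from a 2-substituted tetrazole to a nitrile imine. The ring of the reactant has five atoms, four nitrogens and one carbon, linked in the sequence N8, N3, N6, C2, N9 and back to N8. Two bonds break, C2-N6 and N8-N3, and these two cuts release the N3 and N6 pair from the ring as `[N:3]#[N:6]`, in which N3-N6 is drawn as a triple bond. The other product, `C[N-:8][N+:9]#[C:2]C1OCCO1`, is an open chain that runs from the methyl group through N8 and N9 to C2, with the carbon flanked by the two oxygens still attached at C2. C2-N9 is drawn as a triple bond in this chain. The chain bears a negative formal charge on N8 and a positive one on N9. Every barrier is taken from the reactant at its lowest located minimum; the level is B3LYP-D3(BJ)/def2-SVP throughout, and the kind of energy is electronic; the geometries are those optimised in the gas phase, and a solvent model enters by single-point energies on them. The barrier of this step is 45.0 kcal/mol in the gas phase, 47.6 kcal/mol in a conductor-like polarizable continuum model of acetonitrile; the shift with the change of medium is +2.6 kcal/mol. Taking the 274 counted steps of the class together, the shift of the barrier has +3.0 kcal/mol as its median and +1.0 kcal/mol to +3.6 kcal/mol as the span of eight in ten; this step is one of the counted; it lies within that span. When a further step of the class is taken up, the barrier in the conductor-like model of acetonitrile is estimated as the one in the gas phase plus 3.0 kcal/mol; the margin that goes with the estimate is 2.0 kcal/mol, the span's greatest distance from the median; such a margin leaves the continuum model's own error aside; with 2.0 kcal/mol of margin on 3.0 kcal/mol, eight cases of ten share the sign of the shift, while its size runs from +1.0 kcal/mol to +3.6 kcal/mol. With this step's own numbers the rule reads 45.0 kcal/mol plus 3.0 kcal/mol, or 48.0 kcal/mol; computed in the conductor-like model of acetonitrile, the barrier is 47.6 kcal/mol, a distance of 0.4 kcal/mol, inside the margin; had nothing been added, 2.6 kcal/mol would lie between the two.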